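`CO[C@H:9]1[CH2:3][C:6](C(F)(F)F)=[N:4]1>>CO/[CH:9]=[N:4]/[C:6](C(F)(F)F)=[CH2:3]`

`CCC(=O)[C@H:9]1[CH2:3][C:6](C(F)(F)F)=[N:4]1>>CCC(=O)/[CH:9]=[N:4]/[C:6](C(F)(F)F)=[CH2:3]`

The pair shown is made of two reactions of a single class: from left to right as drawn, a four-electron ring opening of a 1-azetine each time.

The single change between the two structures is the group on C9: a methoxy group in the methoxy member, a propanoyl group in the propanoyl member. On the left-hand side of each reaction stands a four-membered ring of one nitrogen and three carbon atoms. The ring atoms in sequence are C9, C3, C6 and N4, with a double bond between C6 and N4 and single bonds elsewhere in the ring. On the right-hand side of each reaction stands an open chain in the sequence C9, N4, C6, C3, with C3 as a terminal methylene carbon. The bond C3-C9 breaks. C6-N4 drops to a single bond, while N4-C9 and C3-C6 each rise to a double bond. In both members the changed group sits directly on C9 on each side, an atom whose bonds change: a ring carbon on the left, the doubly bonded chain end on the right. In the methoxy member oxygen is the atom attached to C9, and the methyl carbon lies further off. In the propanoyl member the carbonyl carbon is attached to C9, and its oxygen and ethyl chain lie further off.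

Lower means more negative or less positive, and a lower member is named only where the two differ by more than 1.0 kcal/mol; either member's reaction energy is a difference between the reactant and the product, each at its lowest located minimum: right-hand side less left-hand side; what is compared throughout is the electronic reaction energy at B3LYP-D3(BJ)/def2-SVP; reactants and products keep their gas-phase structures, and the solvent model is applied to these in a single-point calculation. The methoxy member's reaction energy in the gas phase amounts to -21.1 kcal/mol, the propanoyl member's to -10.0 kcal/mol: the methoxy member is lower in reaction energy by 11.1 kcal/mol. The reaction energies in a conductor-like polarizable continuum model of toluene are -20.2 kcal/mol (the methoxy member) and -9.2 kcal/mol (the propanoyl member): the methoxy member is lower in reaction energy by 11.0 kcal/mol. Subtracting the methoxy member's reaction energy from the propanoyl member's gives the energy of a formal exchange: the propanoyl member's reaction forwards, the methoxy member's backwards. Between the gas phase and the conductor-like model of toluene the shifts in reaction energy are +0.9 kcal/mol for the methoxy member, +0.8 kcal/mol for the propanoyl member; with its sign, the difference is +11.1 kcal/mol before and +11.0 kcal/mol after the change, 0.1 kcal/mol apart. From 264 reactions of this class 313 pairs were formed and counted: signs aside, the median is 0.5 kcal/mol for a reaction energy's shift and 0.2 kcal/mol for a difference's change, and 0.5 kcal/mol bounds the change in eight pairs out of ten; a lower member is named in the gas phase in 232 pairs; in the conductor-like model of toluene that member stays lower in 225, gives way in none, and the call is too close in 7; this pair was itself counted. If a further pair from the class is to be judged, carry the difference in the gas phase over unchanged; eight times out of ten the difference in the conductor-like model of toluene lies within 0.5 kcal/mol of that; the ranking is kept in 225 of 232 ranked pairs; one reaction energy alone shifts by 0.5 kcal/mol in the median, at least double the 0.2 kcal/mol of a difference; what is measured is the change of medium, not the error of the continuum model. This pair's own difference changes by 0.1 kcal/mol between the two settings, within the rule's 0.5 kcal/mol; the ranking is the same both times: the methoxy member lies lower in the gas phase and in the conductor-like model of toluene.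

How often such an estimate holds was counted on some computed cases of the class; for further cases it may hold less often.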